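`C/[N+:8]([CH2-:7])=[CH:4]/[C:9](C)=O.C/[CH:6]=[CH:2]/C(F)(F)F`

Two bonds have to be made, C4-C2 and C7-C6, and none is drawn as broken outright in `C/[N+:8]([CH2-:7])=[CH:4]/[C:9](C)=O.C/[CH:6]=[CH:2]/C(F)(F)F>>C[N:8]1[CH2:7][C@@H:6](C)[C@H:2](C(F)(F)F)[C@@H:4]1[C:9](C)=O`. Between the alkene carbons, C2-C6 drops to a single bond, and so does C4-N8 in the other partner.

As drawn, from left to right, this step is a 1,3-dipolar cycloaddition of an azomethine ylide to an alkene.

The ylide `[CH2-:7]/[N+:8](C)=[CH:4]\[C:9](C)=O` is a chain of three atoms, C7, N8 and C4. C7 is a methylene end with a formal negative charge. N8 bears a methyl group and a formal positive charge, and it is drawn double-bonded to C4. C4 holds one hydrogen and the carbonyl carbon C9, which carries a methyl group and an oxygen.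

The alkene `C/[CH:6]=[CH:2]/C(F)(F)F` has a methyl group on C6 and a trifluoromethyl group on C2. C7 is to meet C6 and C4 is to meet C2, so both ends of the chain are tied to the alkene.

The product `C[C:9](=O)[C@H:4]1[C@@H:2](C(F)(F)F)[C@H:6](C)[CH2:7][N:8]1C` is a five-membered ring that holds one nitrogen atom. In it, N8 stands between C7 and C4, and C6 and C2 fill the two remaining places, with each group still on its own carbon.

Numbers can now come in along the path. The level is B3LYP-D3(BJ)/def2-SVP in the gas phase, the energies are given in electronic energy and a barrier is counted from the complex of the two partners, unless something else is named. The bond orders are of Wiberg's kind, in the IAO basis.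

The atoms to look at are C4 with C2 and C7 with C6, the two pairs that have to end up bonded. Once 25% of the stretch of the path in which the bonds change lies behind, the electronic energy at B3LYP-D3(BJ)/def2-SVP in the gas phase has come to 10.4 kcal/mol above the complex of the two partners; C4-C2 measures 2.70 Å (bond order 0.12), C7-C6 measures 2.47 Å (0.17).

Where on the path does the transition state lie? The transition state comes at 39% of the stretch of the path in which the bonds change.

How high does it stand? In the calculation, the climb to it comes out as a barrier of 12.1 kcal/mol at B3LYP-D3(BJ)/def2-SVP in the gas phase, in electronic energy, above the complex of the two partners. Beside it stands a barrier of 14.5 kcal/mol at ωB97M-V/def2-TZVP//B3LYP-D3(BJ)/def2-SVP in the gas phase, in electronic energy, above the complex of the two partners.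

How far have the bond changes come at that point? Judged by how far the bond changes have come at the transition state, 29% on average (under 40% early, over 60% late), the transition state is early; the per cent of the stretch says where it lies on the way, which is another measure. The shape of the transition state is endo, the methyl group on the alkene pointing to the side of the dipole's middle atom, and s-cis, the carbonyl group on C4 having its oxygen on the same side of its bond to C4 as the double bond C4-N8. The path runs in one stage.

Then look again at C4 with C2 and at C7 with C6. Once 99% of the stretch of the path in which the bonds change lies behind, the electronic energy at B3LYP-D3(BJ)/def2-SVP in the gas phase has come to 27.1 kcal/mol below the complex of the two partners; C4-C2 measures 1.70 Å (bond order 0.89), C7-C6 measures 1.56 Å (0.96).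

The path goes on beyond the point at 99% of that stretch: the energy there is still 11.4 kcal/mol above the minimum at the product end of the path. The calculation gives a reaction energy of -38.5 kcal/mol at B3LYP-D3(BJ)/def2-SVP in the gas phase, in electronic energy, between the minima at the two ends of the path.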